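Look at the drawn structures with me, the reactant `N[CH:5]([OH:4])C(N)[CH:6]=[O:2]` and the product `N[C:5](=[O:4])C(N)[CH2:6][OH:2]`. C5 carries a hydroxyl group, an amino group and the hydrogen H5. One carbon further along sits a second amino group, and that same carbon bears the aldehyde group made of C6 and O2. With the labels in place the step is `NC([CH:6]=[O:2])[CH:5](N)[OH:4]>>NC([CH2:6][OH:2])[C:5](N)=[O:4]`.

Which bonds must change? Two hydrogens move. C5-H5 breaks and C6-H5 forms. O4-H4 breaks and O2-H4 forms. C5-O4 rises to a double bond, and C6-O2 drops to a single bond. The reacting atoms form a ring of six atoms at the transition state.

What would you expect from the structures alone? A forecaster who saw only the structures thought of H5 as a hydride travelling across the single carbon between C5 and C6. It reasoned that such a passage should be geometrically demanding. The forecaster argued that the amino group on C5 and the accompanying proton shift would ease the cost, but it expected the geometric demand to set the height of the barrier. On the sequence the forecaster reasoned from charges. It thought that H4 moving at the outset would leave an alkoxide beside an oxonium with nothing to stabilise them. It reasoned that H5 moving at the outset would make O4 very acidic and O2 very basic, so the proton should then come after. From this the forecaster inferred a path in two distinct stages through a single transition state. The forecaster judged that a large release of energy and a demanding geometry would balance, so it expected a central transition state.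

Now we walk the path. Two conventions are needed at this point: energies are given in electronic energy at B3LYP-D3(BJ)/def2-SVP in the gas phase, unless something else is named, and a barrier is counted from the minimum at the reactant end of the path, and by bond order is meant the Wiberg bond order in the IAO basis.

Where do the four hydrogen contacts stand near the start of the stretch? Keep your eye on H5 between its two carbons and on H4 between its two oxygens: 2% into the stretch of the path in which the bonds change, the electronic energy at B3LYP-D3(BJ)/def2-SVP in the gas phase stands at 26.2 kcal/mol above the minimum at the reactant end of the path; C6-H5 is 1.89 Å long (bond order 0.06), O2-H4 is 1.76 Å long (0.08), C5-H5 is 1.16 Å long (0.83), O4-H4 is 0.98 Å long (0.78).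

Where does the top of the path lie? According to the calculation, the transition state comes at 37% of the stretch of the path in which the bonds change. On the position of that saddle point, the blind forecast that the transition state would be central does not hold: judged by how far the bond changes have come, the transition state is early.

How high is the top? The path's own level gives a barrier of 43.7 kcal/mol in electronic energy above the minimum at the reactant end of the path at B3LYP-D3(BJ)/def2-SVP in the gas phase. A single-point energy on the same geometry yields a barrier of 48.2 kcal/mol in electronic energy above the minimum at the reactant end of the path at ωB97M-V/def2-TZVP//B3LYP-D3(BJ)/def2-SVP in the gas phase. Set against the path's own value, the blind forecast of 37.0 kcal/mol for the barrier in electronic energy above the minimum at the reactant end of the path at B3LYP-D3(BJ)/def2-SVP in the gas phase lies 6.7 kcal/mol under the calculated value.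

Which of the two hydrogens moves when? Take the carbon side: C5-H5 reaches half of its change at 31% of the stretch of the path in which the bonds change, and C6-H5 reaches half of its change at 39% of that stretch. Now the oxygen side: O2-H4 reaches half of its change at 73% of that stretch, and O4-H4 reaches half of its change at 74% of that stretch. For the two oxygen contacts, along the path O2-H4 and O4-H4 change together. As for the sequence, the blind forecast that C5-H5 would change before O2-H4 along the path holds: along the path O2-H4 lags behind C5-H5. The forecast that the path would run in two stages does not hold: along the path the bonds change in one stage.

Last, look at the product end, again at the same four contacts and at the energy: 100% into the stretch of the path in which the bonds change, the electronic energy at B3LYP-D3(BJ)/def2-SVP in the gas phase stands at 10.3 kcal/mol below the minimum at the reactant end of the path; C6-H5 is 1.12 Å long (bond order 0.92), O2-H4 is 0.99 Å long (0.72), C5-H5 is 2.20 Å long (0.01), O4-H4 is 1.60 Å long (0.14).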